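`CCC(=O)[C:5]1=[CH:1][O:9][C:3]1(C)C>>CCC(=O)[C:5]([CH:1]=[O:9])=[C:3](C)C`

`C[C:3]1(C)[O:9][CH:1]=[C:5]1Cl>>C[C:3](C)=[C:5](Cl)[CH:1]=[O:9]`

One class holds both reactions shown: taken from left to right as drawn, either one is a four-electron ring opening of a 2H-oxete.

The propanoyl member and the chloro member share one ring and one set of reacting atoms. The left-hand side of each is a four-membered ring of one oxygen atom and three carbon atoms. In this ring O9 links C1 and C3, C1 bears a hydrogen atom and a double bond to C5, and C3 bears two methyl groups and a single bond to C5. The right-hand side of each has no ring: C1 and O9 make up an aldehyde group on C5, and C5 is joined by a double bond to C3, which bears the two methyl groups. The bond O9-C3 is gone on the right-hand side. O9-C1 rises to a double bond, C5-C3 rises to a double bond, and C1-C5 drops to a single bond. The one group changed from member to member stands on C5, an atom whose bonds change, on both sides of each reaction. In the propanoyl member it is a propanoyl group, attached through its carbonyl carbon; in the chloro member it is a chlorine atom.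

Both reaction energies are defined alike: the difference between the reactant and the product, each at its lowest located minimum, with the left-hand side subtracted; only the kind of energy changes; level and medium stay B3LYP-D3(BJ)/def2-SVP and the gas phase; which member has the lower, that is the more negative, reaction energy is said only for differences above 1.0 kcal/mol; reactants and products keep the structures optimised at B3LYP-D3(BJ)/def2-SVP, where their harmonic frequencies are computed as well; free energy is meant at 298.15 K, with each molecule as an ideal gas at 1 atm. The propanoyl member has a reaction energy of -16.0 kcal/mol in electronic energy, the chloro member one of -27.1 kcal/mol; the chloro member's reaction energy is the lower of the two, by 11.1 kcal/mol. In free energy the reaction energy of the propanoyl member is -17.7 kcal/mol and that of the chloro member -29.6 kcal/mol; the chloro member's reaction energy is the lower of the two, by 11.9 kcal/mol. The chloro member's reaction energy less the propanoyl member's equals the energy of an exchange on paper, in which the chloro member's reaction runs forwards and the propanoyl member's backwards. From electronic energy to free energy, -1.7 kcal/mol is the shift of the propanoyl member's reaction energy and -2.5 kcal/mol that of the chloro member's: the difference goes from -11.1 kcal/mol to -11.9 kcal/mol, a change of 0.8 kcal/mol. Within the class (368 counted pairs from 264 reactions), a reaction energy shifts by 1.4 kcal/mol in the median, a difference by 0.4 kcal/mol (sizes only); eight in ten differences change by 0.7 kcal/mol at most; 303 pairs can be ranked in electronic energy, and in free energy the ranking is unchanged in 290, reversed in none and lost, as too close, in 13; this pair is part of that count. For one more pair from the class, estimate the difference in free energy by the one in electronic energy; eight times out of ten the two lie within 0.7 kcal/mol; of the 303 ranked pairs the ranking survives in 290; one reaction energy alone shifts by 1.4 kcal/mol in the median, at least double the 0.4 kcal/mol of a difference; whether the harmonic treatment is right in itself, these counts do not say. In this pair the difference changes by 0.8 kcal/mol, outside the rule's 0.7 kcal/mol; the ranking is the same both times: the chloro member lies lower in electronic energy and in free energy.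

How often such an estimate holds was counted on some computed cases of the class; for further cases it may hold less often.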